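Which groups sit at the reacting atoms? In `Fc1ccccc1[CH2:7][CH2:9][O:5][CH:1]=[O:2]`, C7 carries the fluorophenyl ring, with fluorine on the ring carbon next to the one bound to C7, and it also bears H7 and one further hydrogen. C9 is a methylene carbon between C7 and the ester oxygen O5. O5 is joined to C1, the formyl carbon, which bears its own hydrogen and the doubly bonded O2.

Which molecules stand on the two sides? The whole step is drawn as `Fc1ccccc1[CH2:7][CH2:9][O:5][CH:1]=[O:2]>>[OH:2][CH:1]=[O:5].Fc1ccccc1[CH:7]=[CH2:9]`.

The step drawn here, read from left to right, is an ester pyrolysis (syn elimination of an acid from a carboxylic or carbonic ester).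

The reactant is the formate ester of a fluorophenyl ethanol. The product side holds two separate molecules: formic acid, `O=CO`, and the fluorostyrene, `C=Cc1ccccc1F`.

Which bond is new, and which are gone? H7 passes from C7 to O2, where the O2-H7 bond forms. C7-H7 breaks, and C9-O5 breaks.

What becomes of the bonds between the remaining partners? C7-C9 rises to a double bond, the vinyl group of the styrene. O5-C1 rises to a double bond, and C1-O2 drops to a single bond. In the acid, O5 is the carbonyl oxygen and O2 the hydroxyl oxygen.

All energies are electronic energies in the gas phase; reaction energies are differences between the separate, relaxed molecules of the two sides; both levels are run on one set of geometries, from B3LYP-D3(BJ)/def2-SVP.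

This step's reaction energy reads 18.8 kcal/mol at B3LYP-D3(BJ)/def2-SVP and 17.4 kcal/mol at ωB97M-V/def2-TZVP: the reaction energy shifts by -1.4 kcal/mol.

Among the 220 steps counted for this class, the shift has its median at -2.0 kcal/mol; -3.3 kcal/mol to -0.9 kcal/mol holds eight of ten; this step is among those counted and lies inside that span.

With a further step of this class in hand, the class's rule gives its reaction energy at ωB97M-V/def2-TZVP as the one at B3LYP-D3(BJ)/def2-SVP less 2.0 kcal/mol, give or take 1.3 kcal/mol, as far as that span reaches from the median; what the margin covers is the shift's spread among the counted steps, not the error of either level.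

Worked on this step, 18.8 kcal/mol less 2.0 kcal/mol makes 16.8 kcal/mol, where ωB97M-V/def2-TZVP gives 17.4 kcal/mol, 0.6 kcal/mol away, inside the margin.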